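`C[C:5]([O:2][C@@H:4](C1CCC1)[CH:6]=[CH2:7])=[CH2:1]`

Two bonds carry this step: C1-C7 forms and O2-C4 breaks. In the reactant `C[C:5]([O:2][C@@H:4](C1CCC1)[CH:6]=[CH2:7])=[CH2:1]` the oxygen O2 links the vinylic carbon C5, which bears a methyl group and the methylene end C1, to the carbon C4, which bears a cyclobutyl ring and the vinyl group made of C6 and C7. The atoms C1, C5, O2, C4, C6 and C7 stand in one chain, with a methylene group at each end. When these ends join and the link at O2 is cut, the bonds between them change as well. C5-O2 rises to a double bond and C4-C6 rises to a double bond. C1-C5 drops to a single bond and C6-C7 drops to a single bond. The product `C[C:5](=[O:2])[CH2:1][CH2:7]/[CH:6]=[CH:4]\C1CCC1` is a methyl ketone whose chain runs through C1 and C7 to the new alkene at C6 and C4, on which the cyclobutyl ring remains. At the saddle point the reacting atoms form a ring of six atoms in a chair shape. The saddle point and the minima on both sides were optimised at B3LYP-D3(BJ)/def2-SVP, and the other levels are single points on those geometries. How high is the barrier, and how does the number differ when another level is applied to the same structures? The convention comes before any energy: barriers are counted from the reactant at its lowest located minimum; unless something else is named they are given in electronic energy, in the gas phase, at B3LYP-D3(BJ)/def2-SVP. The shifts are taken with the geometry's own level as the starting point, one level after another. With the other basis set under the same functional name, going from B3LYP-D3(BJ)/def2-SVP to B3LYP-D3(BJ)/6-31G(d)//B3LYP-D3(BJ)/def2-SVP, in electronic energy in the gas phase, lowers the barrier, counted from the reactant at its lowest located minimum, by 1.5 kcal/mol. For the next level, the calculation finds that going from B3LYP-D3(BJ)/def2-SVP to PBE0-D3(BJ)/def2-SVP//B3LYP-D3(BJ)/def2-SVP, in electronic energy in the gas phase, raises the barrier, counted from the reactant at its lowest located minimum, by 2.9 kcal/mol. For the remaining level, going from B3LYP-D3(BJ)/def2-SVP to PBE0-D3(BJ)/def2-TZVP//B3LYP-D3(BJ)/def2-SVP, in electronic energy in the gas phase, raises the barrier, counted from the reactant at its lowest located minimum, by 2.0 kcal/mol. What are the barriers themselves, in the same order of levels? In the calculation, on the geometries optimised at B3LYP-D3(BJ)/def2-SVP, the saddle point's and those of the minima on both sides, the barrier in electronic energy above the reactant at its lowest located minimum in the gas phase comes to 26.8 kcal/mol at B3LYP-D3(BJ)/def2-SVP, 25.3 kcal/mol at B3LYP-D3(BJ)/6-31G(d), 29.7 kcal/mol at PBE0-D3(BJ)/def2-SVP and 28.8 kcal/mol at PBE0-D3(BJ)/def2-TZVP.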